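Let us begin with what the drawing gives us. One reaction on the board is `Fc1c(F)c(F)c([N:9]=[N+:7]=[N-:3])c(F)c1F.C[C:2]#[C:6]Br>>C[c:2]1[n:9](-c2c(F)c(F)c(F)c(F)c2F)[n:7][n:3][c:6]1Br`, and the other is `CC(C)(C)[N:9]=[N+:7]=[N-:3].C[C:2]#[C:6]Br>>CC(C)(C)[n:9]1[n:7][n:3][c:6](Br)[c:2]1C`. The alkyne `C[C:2]#[C:6]Br` appears in both, with the methyl group on C2 and the bromine on C6. Each azide offers the chain N9, N7, N3. We form two bonds, N9-C2 and N3-C6, and C2 and C6 end up as ring atoms of a triazole such as `C[c:2]1[c:6](Br)[n:3][n:7][n:9]1-c1c(F)c(F)c(F)c(F)c1F`. The one thing we vary is the group on N9: pentafluorophenyl in `[N-:3]=[N+:7]=[N:9]c1c(F)c(F)c(F)c(F)c1F`, tert-butyl in `CC(C)(C)[N:9]=[N+:7]=[N-:3]`. That group stands directly on a reacting atom, and N9 is the atom that meets the methyl-bearing carbon.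

What should this one change do to the barrier? The forecaster reasoned that the azide would have to bend at N7 on the way to the ring. It reasoned that a withdrawing group on N9 would make that bending cheaper. The pentafluorophenyl group was thought to withdraw strongly and to lower the frontier orbitals of the azide. The tert-butyl group was thought to be a donor that would leave the azide stiffer. The forecaster pictured the tert-butyl group pressing against the methyl group on C2. It expected the flat pentafluorophenyl group to twist and keep its ortho fluorines away from that methyl group. The forecaster concluded that both effects would give the pentafluorophenyl azide the lower barrier, and it guessed a size for the gap.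

What follows is electronic energy at ωB97M-V/def2-TZVP on geometries from B3LYP-D3(BJ)/def2-SVP in the gas phase wherever nothing else is named, with each barrier counted from the separated molecules. On the ordering of the two barriers, the blind forecast that the pentafluorophenyl member would have the lower barrier holds: the barrier in electronic energy above the separated molecules at ωB97M-V/def2-TZVP//B3LYP-D3(BJ)/def2-SVP in the gas phase for the pentafluorophenyl member, 19.5 kcal/mol, is lower than that for the tert-butyl member, 22.8 kcal/mol. The blind forecast of 3.0 kcal/mol for the gap by which the pentafluorophenyl member would lie below the other, both barriers taken in electronic energy above the separated molecules at ωB97M-V/def2-TZVP//B3LYP-D3(BJ)/def2-SVP in the gas phase, came out 0.3 kcal/mol too small, which counts as a hit. In the calculation, the barrier in electronic energy above the separated molecules at ωB97M-V/def2-TZVP//B3LYP-D3(BJ)/def2-SVP in the gas phase of the pentafluorophenyl member lies 3.3 kcal/mol below that of the tert-butyl member.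

Now we look inside each transition state. How far has each forming bond come, and does one of them run out in front of the other? Bond orders are Wiberg bond orders in the IAO basis, at B3LYP-D3(BJ)/def2-SVP. We start with the member carrying the ring on N9: at the transition state of the pentafluorophenyl member, N3-C6 and N9-C2 are about equally far along. Then we turn to the other member, where the computed structure gives the same kind of answer: N3-C6 and N9-C2 are about equally far along at the transition state of the tert-butyl member. Placing the two members side by side, the two members are about the same in the mean share of their change in bond order that the two forming bonds have made, the share of its change in bond order that N9-C2 has made, the share of its change in bond order that N3-C6 has made and the synchronicity, all at the transition state.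

Where on the path do these saddle points stand? Here the transition state is early in both members.

And where does each path end? For the two triazoles, the reaction energy in electronic energy between the separate, relaxed molecules of the two sides at ωB97M-V/def2-TZVP//B3LYP-D3(BJ)/def2-SVP in the gas phase for the tert-butyl member, -74.9 kcal/mol, and that for the pentafluorophenyl member, -74.2 kcal/mol, are about the same.

We can also read the pair at the level that produced the geometries, where the barrier in electronic energy above the separated molecules at B3LYP-D3(BJ)/def2-SVP in the gas phase for the pentafluorophenyl member, 14.1 kcal/mol, is lower than that for the tert-butyl member, 17.6 kcal/mol.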